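Start with what hangs on the reacting carbons. In the diene `[CH2:3]=[CH:6][C:2](=[CH2:8])OC(C)=O` the acetoxy group sits on C2, an inner carbon of the four-carbon chain, while C3 and C8 are plain methylene ends and C6 carries only hydrogen. In the partner `O=C1[CH:5]=[CH:1]CO1` the ring double bond C5-C1 has the lactone carbonyl next to C5 and the ring methylene that leads to the ring oxygen next to C1. The labelled reaction is `CC(=O)O[C:2]([CH:6]=[CH2:3])=[CH2:8].O=C1OC[CH:1]=[CH:5]1>>CC(=O)O[C:2]1=[CH:6][CH2:3][C@H:5]2C(=O)OC[C@H:1]2[CH2:8]1`.

Reading across the arrow, C3-C5 forms and C8-C1 forms. C3-C6 drops to a single bond, C2-C8 drops to a single bond and C5-C1 drops to a single bond, while C6-C2 rises to a double bond. The product `CC(=O)OC1=CC[C@H]2C(=O)OC[C@H]2C1` therefore keeps the acetoxy group on a ring double bond, as an enol acetate, and has the lactone ring fused to the new carbocycle at the two carbons that bear the stereo marks. At the saddle point the reacting atoms form a ring of six atoms, and the approach is exo.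

How high is the climb to that saddle point, and how does the answer depend on the level that is asked? A word on conventions comes before any energy: unless something else is named, an energy here is an electronic energy at B3LYP-D3(BJ)/def2-SVP in the gas phase, and a barrier is counted from the separated molecules. The saddle point and the minima on both sides were optimised at that level, and every other level is a single point on those structures. The geometry's own level yields a 12.0 kcal/mol barrier in electronic energy above the separated molecules at B3LYP-D3(BJ)/def2-SVP in the gas phase, along with a reaction energy in electronic energy between the separate, relaxed molecules of the two sides at B3LYP-D3(BJ)/def2-SVP in the gas phase that comes to -45.4 kcal/mol.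

What remains when the dispersion term is left off? The answer is a 22.3 kcal/mol barrier in electronic energy above the separated molecules at B3LYP/def2-SVP//B3LYP-D3(BJ)/def2-SVP in the gas phase. Seen from the other side, at B3LYP-D3(BJ)/def2-SVP, in electronic energy, the D3(BJ) dispersion term lowers the barrier, counted from the separated molecules, by 10.3 kcal/mol.

Next in line is the other hybrid with the same basis set, which returns a 10.7 kcal/mol barrier in electronic energy above the separated molecules at PBE0-D3(BJ)/def2-SVP//B3LYP-D3(BJ)/def2-SVP in the gas phase; set against B3LYP-D3(BJ)/def2-SVP, PBE0-D3(BJ)/def2-SVP//B3LYP-D3(BJ)/def2-SVP lowers the barrier, counted from the separated molecules, by 1.4 kcal/mol, both in electronic energy in the gas phase. With the triple-zeta basis set the calculation finds a 12.9 kcal/mol barrier in electronic energy above the separated molecules at PBE0-D3(BJ)/def2-TZVP//B3LYP-D3(BJ)/def2-SVP in the gas phase; set against B3LYP-D3(BJ)/def2-SVP, PBE0-D3(BJ)/def2-TZVP//B3LYP-D3(BJ)/def2-SVP moves the barrier, counted from the separated molecules, by 0.9 kcal/mol, which counts as about the same, both in electronic energy in the gas phase.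

The remaining level comes out with a 15.9 kcal/mol barrier in electronic energy above the separated molecules at ωB97X-D/def2-SVP//B3LYP-D3(BJ)/def2-SVP in the gas phase. For this one, set against B3LYP-D3(BJ)/def2-SVP, ωB97X-D/def2-SVP//B3LYP-D3(BJ)/def2-SVP raises the barrier, counted from the separated molecules, by 3.9 kcal/mol, both in electronic energy in the gas phase.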